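A: Both paths start from one ring skeleton, drawn as `CO[C@H:5]1[CH:1]=[C:3](Oc2ccccc2)[C:6]1=O` for the E-alkene path and as `CO[C@@H:5]1[CH:1]=[C:3](Oc2ccccc2)[C:6]1=O` for the Z-alkene path.

B: What separates the two drawings?

A: Only the configuration at C5: they are mirror forms, and either enantiomer can take either path. The ring has four atoms, C1, C3, C5 and C6. C5 carries the methoxy group and a hydrogen, C3 carries the phenoxy group, C1 carries a hydrogen, and C6 is the carbonyl carbon of the ring.

B: Which bonds change?

A: The same set on both paths. C6-C5 breaks, and the ring opens. C6-C3 rises to a double bond, and C6 becomes the central carbon of a ketene. C1-C5 rises to a double bond. C3-C1 drops to a single bond. The four carbons then form an open chain, C5 to C1 to C3 to C6, with the carbonyl oxygen still on C6.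

B: The list of bonds is shared, then. Where is the fork?

A: At the new double bond. The E-alkene path is `CO[C@H:5]1[CH:1]=[C:3](Oc2ccccc2)[C:6]1=O>>CO/[CH:5]=[CH:1]/[C:3](Oc1ccccc1)=[C:6]=O` and ends at `CO/[CH:5]=[CH:1]/[C:3](=[C:6]=O)Oc1ccccc1`, with the methoxy group and C3 trans across C1-C5. The Z-alkene path is `CO[C@@H:5]1[CH:1]=[C:3](Oc2ccccc2)[C:6]1=O>>CO/[CH:5]=[CH:1]\[C:3](Oc1ccccc1)=[C:6]=O` and ends at `CO/C=C\C(=C=O)Oc1ccccc1`, with those two groups cis.

B: That leaves three open questions. How high is the transition state on each path? What tells the two transition states apart? And do the two products differ in energy?

A: Take the barriers. For all the energies here, what follows is electronic energy at ωB97M-V/def2-TZVP on geometries from B3LYP-D3(BJ)/def2-SVP in the gas phase wherever nothing else is named, with each barrier counted from the reactant at its lowest located minimum. From the Z-alkene path to the E-alkene path the barrier in electronic energy above the reactant at its lowest located minimum at ωB97M-V/def2-TZVP//B3LYP-D3(BJ)/def2-SVP in the gas phase goes down by 12.8 kcal/mol, from 40.7 kcal/mol to 27.9 kcal/mol.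

B: Which path comes out in front in the calculation?

A: The E-alkene path is favoured over the Z-alkene path, of the paths computed.

B: Now the saddle points. What has happened to C6-C5 there?

A: The bond orders are of Wiberg's kind, in the IAO basis, at B3LYP-D3(BJ)/def2-SVP. Looking at the breaking ring bond itself, the two paths are about the same in the C6-C5 distance and the share of its change in bond order that C6-C5 has made, all at the transition state.

B: And the position of each saddle point along its path?

A: The transition state is late in both paths.

B: Now the two products. How do they compare with their reactant?

A: For the whole ring opening, the reaction energy in electronic energy between the separate, relaxed molecules of the two sides at ωB97M-V/def2-TZVP//B3LYP-D3(BJ)/def2-SVP in the gas phase on the Z-alkene path, 6.1 kcal/mol, and that on the E-alkene path, 6.2 kcal/mol, are about the same.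

B: What do the barriers look like with the method used for the geometries?

A: The barrier in electronic energy above the reactant at its lowest located minimum at B3LYP-D3(BJ)/def2-SVP in the gas phase on the Z-alkene path, 36.6 kcal/mol, is higher than that on the E-alkene path, 23.0 kcal/mol.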